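`C[S@:2](=[O:5])[CH2:7][CH2:6]C(F)(F)F`

Look at what sits on the reacting atoms, and start with the sulfur. S2 bears a methyl group, O5 and the methylene carbon C7, and it is drawn with a defined configuration. C7 is bonded to a second methylene carbon, C6, and C6 carries the trifluoromethyl group and two hydrogens, one of them H6. Written with its labels, the whole step is `C[S@:2](=[O:5])[CH2:7][CH2:6]C(F)(F)F>>C[S:2][OH:5].FC(F)(F)[CH:6]=[CH2:7]`.

As drawn, from left to right, this step is a sulfoxide syn elimination.

What stands on the left? One molecule: a three-carbon chain on S2 that ends in the trifluoromethyl group, with the methyl group as the other carbon on sulfur. What stands on the right? Two molecules. Now trace the atoms that matter, starting from O5: O5 is bonded to S2, S2 to C7, C7 to C6, and C6 to H6. O5 and H6 stand at the two ends of that line of atoms, and in the reactant they share no bond.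

Which bonds break? Two: H6-C6 breaks, and C7-S2 breaks. Which bond forms? One: H6-O5 forms. And the bond between the two methylene carbons? C6-C7 is drawn single on the left, and it rises to a double bond on the right, while S2-O5 drops from a double to a single bond. Neither the methyl group on S2 nor the trifluoromethyl group on C6 takes part in any of these bond changes.

What do you have at the end? In `C[S:2][OH:5]`, S2 bears the methyl group and O5, and O5 now bears the former H6. In `[CH2:7]=[CH:6]C(F)(F)F`, the new double bond joins C6 and C7: C7 is a methylene end, and C6 bears the trifluoromethyl group and one hydrogen.

B3LYP-D3(BJ)/def2-SVP, gas phase, for energies, geometries and harmonic frequencies alike; in this class one molecule passes through the saddle point, and both barriers count from the reactant at its lowest located minimum.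

Zero-point energy is what a molecule's vibrations keep at absolute zero; a barrier takes in its change from starting point to saddle point.

A correction of -4.1 kcal/mol leads from 22.9 kcal/mol in electronic energy to 18.8 kcal/mol with zero-point energy.

66 reactions of the class are counted: their median correction is -4.0 kcal/mol, and four of five run from -4.3 kcal/mol to -3.6 kcal/mol.

Among these reactions a correction of -4.0 kcal/mol brought the electronic barrier to the one with zero-point energy, within a margin of 0.4 kcal/mol, in at least four cases in five.

Here: 18.9 kcal/mol with the median correction, 18.8 kcal/mol by the calculation: 0.1 kcal/mol apart, inside the margin. The def2-SVP basis is too small for the bonds of oxidised sulfur. This step's electronic barrier is better taken from ωB97M-V/def2-TZVP, which on the same geometries gives 33.9 kcal/mol.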